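The starting molecule is an open chain: an oxime whose imine carbon carries a methyl group and, next to it, a methine carbon bearing a methyl group and a primary amide. In the product the amide carbonyl sits on the oxime nitrogen, and the chain holds a carbon-carbon double bond. `C/[C:9](=[N:3]\O)[C@@H:4](C)[C:5](N)=O>>C/[C:9]([N:3](O)[C:5](N)=O)=[CH:4]/C` One bond forms, C5-N3, and one bond breaks, C4-C5; the reacting atoms close a ring of four atoms at the transition state.

Reactant end of the path, transition state, product end: in that order, the Wiberg orders (IAO basis, at B3LYP-D3(BJ)/def2-SVP) of the bonds that change: C5-N3 0.00, 0.72, 1.08; C4-C5 0.93, 0.40, 0.02; C4-C9 0.99, 1.15, 1.82; C9-N3 1.81, 1.57, 1.02. Over the bonds that form or break (C5-N3 and C4-C5), and not over those that only change their order, the synchronicity at the transition state comes to 0.94; at 1 all of them would have gone through the same share of their change in bond order.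

The IAO charges on the labelled atoms, at B3LYP-D3(BJ)/def2-SVP, in e, again at the reactant end of the path, the transition state and the product end: C5 0.43, 0.45, 0.48; C4 -0.15, -0.31, -0.13; C9 0.15, 0.21, 0.09; N3 -0.15, 0.06, -0.04. C4 is the methine carbon that the amide carbonyl leaves, with a methyl group and the imine carbon as its other neighbours; in the calculation, the largest shift toward negative charge among the labelled atoms on the way to the transition state is C4's: 0.16 e. N3 is the oxime nitrogen, which keeps its hydroxyl group throughout and takes up the amide carbonyl carbon; here the largest shift toward positive charge among the labelled atoms on the way to the transition state is N3's: 0.21 e. Taken together, the labelled atoms bear more charge, whatever its sign, at the transition state than at either end of the path. The Wiberg orders of an atom's own changing bonds, summed at the reactant end of the path, then at the transition state, then at the product end: C4 (C4-C5 and C4-C9): 1.92, 1.55, 1.84, with its lowest value at the transition state; N3 (C5-N3 and C9-N3): 1.81, 2.29, 2.10, with its highest value at the transition state.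

For this hop of the carbamoyl group from carbon to nitrogen the calculation gives a 70.0 kcal/mol barrier in electronic energy above the minimum at the reactant end of the path at ωB97M-V/def2-TZVP//B3LYP-D3(BJ)/def2-SVP in the gas phase.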